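Start with what the drawings show. In `C[CH:3]=[N+:1]=[N-:9]` the carbon end C3 carries a methyl group, and the nitrogen end N9 carries no group at all. In `COC[CH:8]=[CH2:6]` the alkene carbon C8 carries a methoxymethyl group, while C6 is a plain methylene end. Each reactant therefore has one end with a group on it and one end without.

What has to be known first is which end meets which, and two pairings are possible. On path 2 and path 1, C3 bonds to C6 and N9 bonds to C8, and the two carbons with groups end up on either side of the ring methylene. On path 4 and path 3, C3 bonds to C8 and N9 bonds to C6, and the two carbons with groups become neighbours in the ring. Every path closes a five-membered ring holding a nitrogen-nitrogen double bond. Path 2 leads to `COC[C@H:8]1[N:9]=[N:1][C@@H:3](C)[CH2:6]1` and path 1 to `COC[C@H:8]1[N:9]=[N:1][C@H:3](C)[CH2:6]1`. Path 4 leads to `COC[C@@H:8]1[C@@H:3](C)[N:1]=[N:9][CH2:6]1` and path 3 to `COC[C@@H:8]1[C@H:3](C)[N:1]=[N:9][CH2:6]1`. Inside each pairing the two products differ in the configuration at C3.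

Which of the four has the lowest barrier? A forecast made from the drawings alone offers something to test. The forecaster reasoned that the filled orbital of the dipole would be largest at C3 and the empty orbital of the alkene largest at C6. It reasoned that path 1 and path 2 would line up these large coefficients. The forecaster expected that path 3 and path 4 would lie higher, with the two substituted carbons forced together. The forecaster judged that a trans arrangement of methyl and methoxymethyl would be the lower of each pair. It thought that path 1 and path 3 would be the trans cases and that path 2 and path 4 would be the cis cases, but it was partly mistaken: the drawn product of path 3 is cis and that of path 4 is trans. The barriers were expected to rise in the order path 1, path 2, path 3, path 4.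

Unless something else is named, an energy here is an electronic energy at ωB97M-V/def2-TZVP on geometries from B3LYP-D3(BJ)/def2-SVP in the gas phase, and a barrier is counted from the separated molecules. The blind forecast that the barriers would rise in the order path 1, path 2, path 3 and path 4 does not hold: in rising order of the barrier in electronic energy above the separated molecules at ωB97M-V/def2-TZVP//B3LYP-D3(BJ)/def2-SVP in the gas phase: path 4, 11.9 kcal/mol; path 2, 13.1 kcal/mol, and path 1, 13.2 kcal/mol, about the same; path 3, 15.1 kcal/mol.

What do the four transition states look like? In each of them the reacting atoms form a ring of five atoms. Before any bond is judged, a convention is needed: the charges are IAO charges and the bond orders are of Wiberg's kind, in the IAO basis, at B3LYP-D3(BJ)/def2-SVP. The two forming bonds are the place to look. Path 2 has 2.23 Å for C3-C6 and 2.33 Å for N9-C8 at the transition state of path 2. Path 1 shows 2.23 Å for C3-C6 and 2.33 Å for N9-C8 at the transition state of path 1. Path 4 has 2.23 Å for C3-C8 and 2.32 Å for N9-C6 at the transition state of path 4, and path 3 has 2.28 Å for C3-C8 and 2.24 Å for N9-C6 at the transition state of path 3.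

The sceptic's next question concerns the two pairings, set head to head. Path 4 is favoured over path 2, of the paths computed. The size of that gap needs a number: the barrier in electronic energy above the separated molecules at ωB97M-V/def2-TZVP//B3LYP-D3(BJ)/def2-SVP in the gas phase of path 2 lies 1.2 kcal/mol above that of path 4.

How far has each saddle point travelled from the reactants? The transition state is early in all four paths. Are the two forming bonds in step on path 3? At the transition state of path 3, C3-C8 and N9-C6 are about equally far along.

Charge is a further thing to inspect, and the alkene carbons are where the pairings can be set side by side. Path 2 carries -0.30 e on C6 at the transition state of path 2 and -0.18 e on C8. Path 1 carries -0.30 e on C6 at the transition state of path 1 and -0.18 e on C8. Path 4 carries -0.33 e on C6 at the transition state of path 4 and -0.15 e on C8. Path 3 carries -0.31 e on C6 at the transition state of path 3 and -0.17 e on C8.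

One check remains on the barriers, and the reader can weigh it directly: the four values from the calculation that supplied the geometries. Path 2 has a barrier of 9.7 kcal/mol in electronic energy above the separated molecules at B3LYP-D3(BJ)/def2-SVP in the gas phase on path 2. Path 1 has a barrier of 9.9 kcal/mol in electronic energy above the separated molecules at B3LYP-D3(BJ)/def2-SVP in the gas phase on path 1. Path 4 has a barrier of 8.1 kcal/mol in electronic energy above the separated molecules at B3LYP-D3(BJ)/def2-SVP in the gas phase on path 4. Path 3 has a barrier of 11.5 kcal/mol in electronic energy above the separated molecules at B3LYP-D3(BJ)/def2-SVP in the gas phase on path 3.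

And what of the products themselves, the four rings drawn at the start? Path 2 comes to a reaction energy of -43.7 kcal/mol in electronic energy between the separate, relaxed molecules of the two sides at ωB97M-V/def2-TZVP//B3LYP-D3(BJ)/def2-SVP in the gas phase on path 2. Path 1 comes to a reaction energy of -44.4 kcal/mol in electronic energy between the separate, relaxed molecules of the two sides at ωB97M-V/def2-TZVP//B3LYP-D3(BJ)/def2-SVP in the gas phase on path 1. Path 4 comes to a reaction energy of -42.8 kcal/mol in electronic energy between the separate, relaxed molecules of the two sides at ωB97M-V/def2-TZVP//B3LYP-D3(BJ)/def2-SVP in the gas phase on path 4. Path 3 comes to a reaction energy of -41.7 kcal/mol in electronic energy between the separate, relaxed molecules of the two sides at ωB97M-V/def2-TZVP//B3LYP-D3(BJ)/def2-SVP in the gas phase on path 3.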